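Notes to self on `F[C:8]([CH:6]=[CH2:4])=[CH2:9].O=C(C(F)(F)F)[CH:3]=[CH2:7]>>O=C(C(F)(F)F)[C@@H:3]1[CH2:4][CH:6]=[C:8](F)[CH2:9][CH2:7]1`. Start with what sits where. In the diene `F[C:8]([CH:6]=[CH2:4])=[CH2:9]`, a fluorine stands on C8, an inner carbon; C4 and C9 are the two methylene ends and carry only hydrogens. In the partner `O=C(C(F)(F)F)[CH:3]=[CH2:7]`, C3 bears the carbonyl group, and the trifluoromethyl group hangs on that carbonyl carbon, one atom away from C3; C7 is a plain methylene end.

Reading reactants against product `O=C(C(F)(F)F)[C@@H:3]1[CH2:4][CH:6]=[C:8](F)[CH2:9][CH2:7]1`: C4-C3 forms and C9-C7 forms. C6-C8 rises to a double bond. C4-C6 drops to a single bond, C8-C9 drops to a single bond, and C3-C7 drops to a single bond. The product is a cyclohexene with the fluorine on its ring double bond and the trifluoroacetyl group on C3. At the saddle point the reacting atoms form a ring of six atoms; the diene is s-cis and the approach is exo.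

All stationary points, the saddle point and the minima on both sides, were optimised once, at B3LYP-D3(BJ)/def2-SVP. The other levels are single points on those structures. Questions I want answered for later: how high is the barrier at the level of the geometries, what does each other level give for it, and by how much does each differ?

Convention before any energy: the level is B3LYP-D3(BJ)/def2-SVP in the gas phase and the energies are given in electronic energy, unless something else is named; a barrier is counted from the separated molecules.

For the barriers, keeping the structures of the saddle point and of the minima on both sides as B3LYP-D3(BJ)/def2-SVP gave them, the barrier in electronic energy above the separated molecules in the gas phase is 6.9 kcal/mol at B3LYP-D3(BJ)/def2-SVP, 6.1 kcal/mol at B3LYP-D3(BJ)/6-31G(d) and 10.4 kcal/mol at B3LYP-D3(BJ)/def2-TZVP.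

Reaction energies next, same order of levels. The geometries' own level yields a -46.4 kcal/mol reaction energy in electronic energy between the separate, relaxed molecules of the two sides at B3LYP-D3(BJ)/def2-SVP in the gas phase. The first set of single points has a -46.3 kcal/mol reaction energy in electronic energy between the separate, relaxed molecules of the two sides at B3LYP-D3(BJ)/6-31G(d)//B3LYP-D3(BJ)/def2-SVP in the gas phase. The second set has a -38.8 kcal/mol reaction energy in electronic energy between the separate, relaxed molecules of the two sides at B3LYP-D3(BJ)/def2-TZVP//B3LYP-D3(BJ)/def2-SVP in the gas phase.

Now the shifts of the barrier against the geometries' own level. For the first of the single-point levels, in electronic energy in the gas phase, the change from B3LYP-D3(BJ)/def2-SVP to B3LYP-D3(BJ)/6-31G(d)//B3LYP-D3(BJ)/def2-SVP moves the barrier, counted from the separated molecules, by 0.8 kcal/mol, which counts as about the same. For the second, in electronic energy in the gas phase, the change from B3LYP-D3(BJ)/def2-SVP to B3LYP-D3(BJ)/def2-TZVP//B3LYP-D3(BJ)/def2-SVP raises the barrier, counted from the separated molecules, by 3.4 kcal/mol.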